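The molecule as drawn is a six-membered ring of three carbons and three nitrogens that carries an amino group on one ring carbon. The product keeps the ring, has an exocyclic imine in place of the amino group, and has a methylene carbon inside the ring.

`[NH2:8][c:9]1[n:1][n:3][cH:7][n:10][cH:5]1>>[H]/[N:8]=[C:9]1/[N:1]=[N:3][CH2:7][N:10]=[CH:5]1`

One hydrogen changes its place: N8-H8 breaks and C7-H8 forms.

The IAO charges on the named atoms, at B3LYP-D3(BJ)/def2-SVP, in e, each at the reactant end of the path, at the transition state and at the product end: H8 0.28, 0.18, 0.18; N8 -0.46, -0.40, -0.37; C9 0.21, 0.21, 0.18; C5 -0.04, -0.06, -0.02; N10 -0.25, -0.20, -0.24; C7 0.06, -0.11, -0.09; N3 -0.16, -0.10, -0.10; N1 -0.20, -0.11, -0.10.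

C7 is the ring carbon between the two ring nitrogens N3 and N10, and it bears one hydrogen in the reactant as drawn. In the calculation, among the named atoms C7 has become more negative by 0.17 e on the way to the transition state, more than any other.

Of the whole shift in charge on the named atoms the larger part lies before the transition state.

Again reactant end, transition state, product end of the path: the Wiberg orders (IAO basis, at B3LYP-D3(BJ)/def2-SVP) of the bonds that change: C7-H8 0.00, 0.39, 0.90; N8-H8 0.89, 0.46, 0.01; N8-C9 1.21, 1.51, 1.85; C9-N1 1.38, 1.13, 1.01; C5-N10 1.54, 1.72, 1.87; N10-C7 1.35, 1.22, 1.03; C7-N3 1.49, 1.10, 1.00; N3-N1 1.39, 1.77, 1.90.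

Over the bonds that form or break (C7-H8 and N8-H8), and not over those that only change their order, the synchronicity at the transition state comes to 0.94; at 1 all of them would have gone through the same share of their change in bond order.

H8 is the amino hydrogen that ends up on the ring carbon across from the carbon bearing the amino group. The transition state has a single imaginary frequency of 1717i cm-1; the stretching of the two forming and breaking bonds in that mode is shared about evenly: N8-H8 51%, C7-H8 49%.

Three of the changing bonds end at C7: the bond to the arriving hydrogen and the two ring bonds to the neighbouring nitrogens. Reactant end of the path, transition state, product end: in that order, the sum of the Wiberg orders of the changing bonds that end at one atom: C7 (C7-H8, N10-C7 and C7-N3): 2.84, 2.71, 2.93, the transition state's the lowest of the three.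

For the passage of H8 from the exocyclic nitrogen N8 to C7, the calculation gives a barrier in electronic energy above the minimum at the reactant end of the path at ωB97M-V/def2-TZVP//B3LYP-D3(BJ)/def2-SVP in the gas phase that comes to 94.9 kcal/mol.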